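`CO/[C:2](=[N:6]\C)[N-:9][N+:1]#[C:3]c1cccc(F)c1`

Start with the drawing, the way you would with any new substrate. C2 carries a methoxy group and has two nitrogens on it. One of them, N6, is double-bonded to C2 and carries a methyl group. The other, N9, is single-bonded to C2 and has the formal negative charge. Next to N9 stands N1, which has the formal positive charge, and N1 is triple-bonded to C3. C3 carries a phenyl ring with a fluorine in the meta position. So the chain runs from N6 through C2, N9 and N1 to C3, and N6 and C3 are its two ends.

The reaction as drawn is `CO/[C:2](=[N:6]\C)[N-:9][N+:1]#[C:3]c1cccc(F)c1>>CO[c:2]1[n:6](C)[c:3](-c2cccc(F)c2)[n:1][n:9]1`. The step drawn here, read from left to right, is a ring closure of an N-imidoyl nitrile imine to a 4H-1,2,4-triazole.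

Now compare the two sides. The product has a five-membered ring made of two carbons and three nitrogens. The methoxy group, the methyl group and the fluorophenyl ring are all still there, each on the atom it started on. The one bond that forms is C3-N6, and it closes the ring. Nothing breaks as drawn. C3-N1 is drawn triple on the left, C2-N6 double and N9-C2 single; on the right each of these stands in the ring.

The level is B3LYP-D3(BJ)/def2-SVP in the gas phase, the energies are given in electronic energy and a barrier is counted from the minimum at the reactant end of the path, unless something else is named. The bond orders are of Wiberg's kind, in the IAO basis and the charges are IAO charges.

The atoms to watch are C3 and N6. The point at 2% of the stretch of the path in which the bonds change has an electronic energy at B3LYP-D3(BJ)/def2-SVP in the gas phase of 4.9 kcal/mol above the minimum at the reactant end of the path, with 2.62 Å for C3-N6 (bond order 0.10).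

Where does the transition state lie? 17% of the stretch of the path in which the bonds change lies before the transition state.

How far has C3-N6 come at the transition state? Early or late is judged here by the bond order: the forming bond has come 12% of its way at the transition state (early under 40%, late over 60%), which makes it early; the place on the way, in per cent of the stretch, is a second measure.

How high is the barrier? The climb comes to a 5.4 kcal/mol barrier at B3LYP-D3(BJ)/def2-SVP in the gas phase, in electronic energy, above the minimum at the reactant end of the path, and beside it stands a 4.6 kcal/mol barrier at ωB97M-V/def2-TZVP//B3LYP-D3(BJ)/def2-SVP in the gas phase, in electronic energy, above the minimum at the reactant end of the path.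

Where along the stretch does C3-N6 reach the middle of its change? C3-N6 is half changed at 55% of the stretch of the path in which the bonds change. The path runs in one stage.

C3-N6 is the bond to look at next. The point at 98% of the stretch of the path in which the bonds change has an electronic energy at B3LYP-D3(BJ)/def2-SVP in the gas phase of 36.0 kcal/mol below the minimum at the reactant end of the path, with 1.49 Å for C3-N6 (bond order 1.08).

The point at 98% of that stretch is not the path's end: its energy stands 15.4 kcal/mol above the minimum at the product end of the path. The whole step has a reaction energy of -51.4 kcal/mol at B3LYP-D3(BJ)/def2-SVP in the gas phase, in electronic energy, between the minima at the two ends of the path. On the same geometries the more reliable ωB97M-V/def2-TZVP gives this step a reaction energy of -59.0 kcal/mol.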